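Notes to self on a four-centre fragmentation. What the forecaster could see: the drawn structures, the list of bonds that change, and the question asked. What it could not see: any number of the calculation.

The reaction is `[H]/N=[C:7](/C)[CH:3](N)[CH2:9][NH2:1]>>N[CH:3]=[CH2:9].[H]/N=[C:7](/C)[NH2:1]`. Reading the drawing: the terminal amine nitrogen N1 sits on the methylene carbon C9, which is bonded to C3, and C3 carries an amino group and the imine carbon C7. C7 also bears a methyl group. C7-N1 forms, C3-C7 breaks and C9-N1 breaks. C3-C9 rises to a double bond. The pieces that leave are `[CH2:9]=[CH:3]N` and `[H]/N=[C:7](/C)[NH2:1]`. The reacting atoms N1, C9, C3 and C7 close a ring of four atoms at the transition state.

Now the forecast. The forecaster reasoned that orbital overlap around such a small ring would be poor. It reasoned that no shift of a hydrogen and no wider loop would be there to ease things. The forecaster thought that some polar help might come from the amino group on C3, which it pictured as pushing density into the emerging double bond. The imine nitrogen on C7 was expected to take up density as N1 attaches, and the methyl group was expected to count for nothing either way. The forecaster argued that two single bonds would have to be stretched in the same step inside the ring, and from that it guessed its barrier. The forecaster judged that the energies of the two sides should come out close, and it inferred from that a central transition state. Both breaking bonds were expected to be elongated past their equilibrium values but not yet severed.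

On to the calculation, geometry to begin with. The carbon-carbon bond starts as C3-C7 at 1.53 Å at the reactant end of the path, and the saddle point has C3-C7 at 2.06 Å at the transition state. The forecast of 2.15 Å for C3-C7 was 0.09 Å too long, which counts as a hit. The carbon-nitrogen bond that has to go starts as C9-N1 at 1.45 Å at the reactant end of the path and is found as C9-N1 at 1.81 Å at the transition state. For this second distance, the forecast of 2.05 Å for C9-N1 was 0.24 Å too long. The new bond shows up as C7-N1 at 1.54 Å, on its way to C7-N1 at 1.37 Å at the product end of the path. The optimised saddle point has a single imaginary frequency of 666i cm-1.

How far has each bond come? A convention for later reference: the charges are IAO charges and the bond orders are of Wiberg's kind, in the IAO basis, at B3LYP-D3(BJ)/def2-SVP. By that measure C7-N1 has covered 71% of the way to its product bond order at the transition state, while C3-C7 has covered 59% of the way to its product bond order. Then C9-N1 has covered 45% of the way to its product bond order. Averaging is already done for me: on average the three forming and breaking bonds stand at 58% of their change in bond order. Where the saddle point lies on the path: the blind forecast that the transition state would be central holds: this is a central transition state.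

Energies come next, and their convention needs writing down once: barriers are counted from the minimum at the reactant end of the path; unless something else is named they are given in electronic energy, in the gas phase, at ωB97M-V/def2-TZVP//B3LYP-D3(BJ)/def2-SVP. Across the three methods, the barrier in electronic energy above the minimum at the reactant end of the path in the gas phase, always with the saddle point and the minima on both sides as optimised at B3LYP-D3(BJ)/def2-SVP, comes to 70.3 kcal/mol at B3LYP-D3(BJ)/def2-SVP, 73.6 kcal/mol at M06-2X/def2-TZVP and 74.0 kcal/mol at ωB97M-V/def2-TZVP. The blind forecast of 58.0 kcal/mol for the barrier in electronic energy above the minimum at the reactant end of the path at ωB97M-V/def2-TZVP//B3LYP-D3(BJ)/def2-SVP in the gas phase was 16.0 kcal/mol too low.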